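`C=C/[CH:3]=[CH:4]\[CH:8]=[CH:9]/[CH2:6]NC(C)=O`

Two bonds at H6 have to change in `C=C/[CH:3]=[CH:4]\[CH:8]=[CH:9]/[CH2:6]NC(C)=O>>C=C[CH2:3]/[CH:4]=[CH:8]\[CH:9]=[CH:6]\NC(C)=O`. H6-C3 forms. H6-C6 breaks. The step drawn here, read from left to right, is a [1,5]-sigmatropic hydrogen shift.

Reactant, read from the left: a terminal vinyl group stands on C3, and C3-C4 and C8-C9 are double bonds, both drawn cis, joined by the single bond C4-C8. Then comes C6, a saturated carbon that carries H6, one further hydrogen and the nitrogen of an acetamide group. The molecule is an open chain of seven carbons with three conjugated carbon-carbon double bonds, and the nitrogen bears one hydrogen and the acetyl group.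

The stretch that reacts runs C3, C4, C8, C9, C6 along the chain. At one end, C3 is a doubly bonded carbon with one hydrogen and the vinyl group. At the other end stands C6 with its nitrogen. H6 leaves C6 and ends up on C3. C6-C9 rises to a double bond and C8-C4 rises to a double bond, while C9-C8 drops to a single bond and C4-C3 drops to a single bond. The vinyl group and the acetamide nitrogen stay on their carbons.

New in the product: C3 is a saturated carbon with two hydrogens, the former H6 among them, and it separates the vinyl group from a new diene. C6 is now a doubly bonded carbon bearing one hydrogen and the nitrogen. In that diene, C4-C8 is drawn cis and C6-C9 trans.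

Counted from the reactant at its lowest located minimum: electronic energies, gas phase, geometries from B3LYP-D3(BJ)/def2-SVP throughout. At B3LYP/def2-SVP this step's barrier is 40.0 kcal/mol, at B3LYP-D3(BJ)/def2-SVP 35.6 kcal/mol: a move by -4.4 kcal/mol. Over 502 steps of the class, computed alike, that change has a median of -1.2 kcal/mol; its middle eight tenths run from -2.9 kcal/mol to +0.6 kcal/mol: this step lies under the lower end of that span. For a next step of this class computed alike: add the class's median to the barrier at B3LYP/def2-SVP and allow for 1.8 kcal/mol: so near the sum came to the barrier at B3LYP-D3(BJ)/def2-SVP in eight of ten or more of these steps. For this step the sum is 38.8 kcal/mol and the barrier at B3LYP-D3(BJ)/def2-SVP 35.6 kcal/mol: 3.2 kcal/mol apart, outside the allowance.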